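`[RhH:4]<-1(<-[CH:3]([C@]2(O)[C@H]([C@H](n3c4c(nc3)c(ncn4)N)O[C@@H]2CO)O)=[CH2:1]1)(<-[P](C(C)C)(C(C)C)C(C)C)(<-[C-:5]#[O+])<-[C-]#[O+]`

The organic partner is a vinyl group held side-on by rhodium through C1 and C3. Its inner carbon, C3, hangs from a ring carbon of a five-membered sugar ring that contains one ring oxygen. That ring carbon also carries a hydroxyl group; its neighbour carries another hydroxyl group, and further round the ring sit an adenine base, attached through a ring nitrogen, and a hydroxymethyl group. The step reads as follows: `[RhH:4]<-1(<-[CH:3]([C@]2(O)[C@H]([C@H](n3c4c(nc3)c(ncn4)N)O[C@@H]2CO)O)=[CH2:1]1)(<-[P](C(C)C)(C(C)C)C(C)C)(<-[C-:5]#[O+])<-[C-]#[O+]>>[Rh:4](<-[C-]#[O+])(<-[P](C(C)C)(C(C)C)C(C)C)(<-[C-:5]#[O+])[C@H:3]([CH3:1])[C@@]1([C@H]([C@@H](O[C@@H]1CO)n1c2ncnc(c2nc1)N)O)O`. The step is an insertion of an alkene into a rhodium-hydrogen bond that gives the branched alkyl. At the start Rh4 carries triisopropylphosphine and two carbon monoxide ligands, and H4 sits on the metal as a hydride beside the side-on vinyl group. The energies and structures were taken from a neural network potential named OrbMol v2. By the drawing, C1-H4 forms, and Rh4-H4 and Rh4-C1 break. C3 keeps its tie to the metal and becomes the metal-bound carbon of the alkyl, while C1 ends as a methyl group. The sugar and the adenine base take no part in the bond changes, and C5 is the carbon of one carbon monoxide ligand, which stays on rhodium throughout.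

The drawing leaves several matters open. How does the alkene lie against the bond from metal to hydrogen before the transfer? How far has H4 travelled at the top, and does C1 still hold on to the metal there? What happens to the bond between C3 and C1? Does the ligand at C5 respond? What does the climb cost, and how many conformers stand behind that figure? Were other ligand arrangements tried?

At the start the alkene lies across the line from Rh4 to H4, so its turn is part of the climb. Rh4-H4 runs from 1.56 Å at the outset to 1.61 Å at the top. C1-H4 is 1.63 Å at the top and 1.09 Å at the finish. Rh4-C1 is 2.22 Å at the top, and Rh4-C3 is 2.12 Å at the top. Two angles describe the ring of atoms through which H4 passes. At the top the angle Rh4-H4-C1 comes to 87°, and at the top the angle C3-Rh4-H4 comes to 77°. At the top C3-C1 stands at 1.44 Å; it is 1.40 Å at the outset and 1.53 Å at the finish. Rh4-C5 is 1.94 Å at the outset, 1.96 Å at the top and 1.89 Å at the finish.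

OrbMol v2 aims to copy ωB97M-V/def2-TZVPD, and a small network taught at this level on like steps corrected its electronic energies. Zero-point energy is left out of the electronic energies, and a hydrogen moves in this step. Counting starts at the starting form, with gas-phase electronic energy. The climb from the outset to the top takes a 13.3 kcal/mol barrier. The barrier belongs to one initial conformer. The step ends 8.9 kcal/mol below its start, which leaves a return barrier of 22.2 kcal/mol. Forms with the ligands rearranged were not computed.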